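In `COC/[CH:4]=[CH:7]\[CH:8]=[CH:9]/[CH:3]=[C:1]=O>>COC[C@H:4]1[CH:7]=[CH:8][CH:9]=[CH:3][C:1]1=O` the one bond to be made is C1-C4, and none has to be broken outright. As drawn, from left to right, this step is a six-electron ring closure of a dienylketene to a cyclohexa-2,4-dienone. The reactant `COC/[CH:4]=[CH:7]\[CH:8]=[CH:9]/[CH:3]=[C:1]=O` is an open chain in which C4, C7, C8, C9, C3 and C1 stand in sequence, with a methoxymethyl group on C4 and a hydrogen on each of C4, C7, C8, C9 and C3. C1 ends the chain as the ketene carbon, doubly bonded to C3 and to oxygen, and it carries no hydrogen. Closing C1-C4 joins the two chain ends, and the double bonds shift along the chain: C7-C4 drops to a single bond, C8-C7 rises to a double bond, C9-C8 drops to a single bond, C3-C9 rises to a double bond, and C1-C3 drops to a single bond. The product `COC[C@H:4]1[CH:7]=[CH:8][CH:9]=[CH:3][C:1]1=O` has a new six-membered carbon ring in which C1 is a ketone carbon. C4 now bears a hydrogen, the methoxymethyl group, C7 and C1, and it is a stereocentre as drawn. Barriers from the reactant at its lowest located minimum, in electronic energy, in the gas phase, on geometries optimised at B3LYP-D3(BJ)/def2-SVP. At M06-2X/def2-TZVP this step's barrier is 17.0 kcal/mol, at ωB97M-V/def2-TZVP 16.3 kcal/mol: a move by -0.7 kcal/mol. That move has a median of -0.7 kcal/mol in its class (115 steps computed alike) and runs from -1.1 kcal/mol to -0.4 kcal/mol in eight of ten: this step lies inside that span. What carries over to a next step computed alike is the barrier at M06-2X/def2-TZVP plus the class's median, with an allowance of 0.4 kcal/mol, as an estimate of the barrier at ωB97M-V/def2-TZVP: eight of ten or more of the counted steps lay inside. This step itself: 17.0 kcal/mol at M06-2X/def2-TZVP against 16.3 kcal/mol at ωB97M-V/def2-TZVP, 0.7 kcal/mol apart; with the median added 16.3 kcal/mol, 0.0 kcal/mol apart: within the allowance. This step is one of the 115 steps counted.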